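`CCOC(=O)[N-:4]/[N+:7](C)=[N:9]/C.C[CH:8]=[CH2:2]`

An ethoxycarbonyl group on N4, a methyl group on N7, another on N9, a methyl group and one hydrogen on C8, and two hydrogens on C2: that is what you can read off the reaction as drawn, `CCOC(=O)[N-:4]/[N+:7](C)=[N:9]/C.C[CH:8]=[CH2:2]>>CCOC(=O)[N:4]1[N:7](C)[N:9](C)[CH2:2][C@@H:8]1C`. As drawn, from left to right, this step is a 1,3-dipolar cycloaddition of an azimine to an alkene. What is each molecule? The azimine `CCOC(=O)[N-:4]/[N+:7](C)=[N:9]/C` is an open chain of three nitrogens, N4, N7 and N9. N4 carries the formal negative charge and is joined by a single bond to N7. N7 carries the formal positive charge and is joined by a double bond to N9. The carbonyl carbon of the ethoxycarbonyl group sits directly on N4, at one end of the chain, and N9, at the other end, bears its methyl group. The alkene `C[CH:8]=[CH2:2]` is propene. Its two alkene carbons are different: C2 is a methylene end, and C8 bears the methyl group.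

Which bonds change? Two bonds form, N9-C2 and N4-C8. The methylene end C2 thus joins the methyl-bearing nitrogen N9, and the methyl-bearing carbon C8 joins N4, the nitrogen with the ethoxycarbonyl group. In the same step, N9-N7 drops to a single bond and C2-C8 drops to a single bond. What is new in the product `CCOC(=O)[N:4]1[N:7](C)[N:9](C)[CH2:2][C@@H:8]1C`? It has a five-membered ring of three nitrogens from the azimine and two carbons from the alkene, and no atom in it carries a formal charge. C8 is now a stereocentre. The transition state of this step has the exo shape.

Geometries from B3LYP-D3(BJ)/def2-SVP; on them electronic energies in the gas phase, barriers from the separated molecules. 11.4 kcal/mol at M06-2X/def2-TZVP, 11.0 kcal/mol at ωB97M-V/def2-TZVP: this step's barrier moves by -0.4 kcal/mol between the two. Of its class 162 steps are computed alike: for them that move has a median of -0.6 kcal/mol, and eight of ten lie between -1.4 kcal/mol and +0.2 kcal/mol: this step lies inside that span. A next step of this class computed alike: its barrier at M06-2X/def2-TZVP plus the class's median, give or take 0.8 kcal/mol, is what to expect at ωB97M-V/def2-TZVP: it held in eight of ten or more of these steps. For this step too the sum came within the allowance: 10.8 kcal/mol, 0.2 kcal/mol from its barrier at ωB97M-V/def2-TZVP; with nothing added the two barriers lie 0.4 kcal/mol apart; this step is one of the 162 steps counted.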